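Start with what is on the page: `C=C[C:5](C(=O)OC)=[N+:1]=[N-:6].C[C:4]#[C:2]C=O>>C=C[C@@:5]1(C(=O)OC)[N:1]=[N:6][C:2](C=O)=[C:4]1C`.

The forecaster reasoned that the diazo carbon C5 would be the nucleophilic end of the group, and that the aldehyde would pull electron density away from C2. It reasoned that C4 would be the conjugate acceptor position.

As drawn, from left to right, this step is a 1,3-dipolar cycloaddition of a diazo compound to an alkyne.

Partner A is `C=C[C:5](=[N+:1]=[N-:6])C(=O)OC`, which bears N1, C5 and N6, and partner B is `C[C:4]#[C:2]C=O`, which bears C2 and C4. Partner A carries a vinyl group and a methyl ester group on C5, and C5 is joined to N1, which is joined to the end nitrogen N6. In partner B, C4 carries a methyl group, C2 carries the formyl group, and the two carbons are joined by a triple bond. The drawing has two new bonds, C5-C4 and N6-C2. C5-N1 drops to a single bond. The product is a five-membered ring of C5, N1, N6, C2 and C4, with a double bond between N1 and N6 and another between C2 and C4. C5 then holds the vinyl group, the ester group, N1 and C4.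

From these positions the forecaster argued that C5 should reach toward C4. The weaker nitrogen-to-carbon contact would then form between N6 and C2. The forecaster expected both new bonds to be long at the saddle point, with N6-C2 the longer one. The forecaster reasoned that a polarized alkyne and the energy released on ring closure should keep the barrier down. It expected the transition state to be early on the path.

The calculation starts from the two separate partners and their frontier orbitals, which come in two pairings. One pairing puts the HOMO of partner A at -6.1 eV at B3LYP-D3(BJ)/def2-SVP against the LUMO of partner B at -1.8 eV at B3LYP-D3(BJ)/def2-SVP. The other puts the HOMO of partner B at -7.4 eV at B3LYP-D3(BJ)/def2-SVP against the LUMO of partner A at -2.1 eV at B3LYP-D3(BJ)/def2-SVP. The gap from the HOMO of partner A to the LUMO of partner B at B3LYP-D3(BJ)/def2-SVP, 4.3 eV, is smaller than the gap from the HOMO of partner B to the LUMO of partner A at B3LYP-D3(BJ)/def2-SVP, 5.3 eV.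

Now the saddle point itself. The reacting atoms form a ring of five atoms there, and the path has a single stage. For the carbon-carbon contact, the path ends with C5-C4 measuring 1.52 Å at the product end of the path, and the optimised saddle point shows C5-C4 measuring 2.17 Å at the transition state. The forecast of 2.25 Å for C5-C4 turned out 0.08 Å too long, which counts as a hit. Over on the nitrogen-carbon side, the path ends with N6-C2 measuring 1.43 Å at the product end of the path, while the saddle point has N6-C2 measuring 2.22 Å at the transition state. On this distance, the forecast of 2.70 Å for N6-C2 turned out 0.48 Å too long.

How far have the bonds come at that point? Bond orders are Wiberg bond orders in the IAO basis and charges are IAO charges, at B3LYP-D3(BJ)/def2-SVP. The forming pair stands at C5-C4 with a bond order of 0.35 at the transition state and N6-C2 with a bond order of 0.29. The bonds already drawn in the partners show C5-N1 with a bond order of 1.17, C4-C2 with a bond order of 2.35 and N1-N6 with a bond order of 2.31. C5-C4 has covered 36% of the way to its product bond order, and N6-C2 has covered 26% of the way to its product bond order. On average the two forming bonds stand at 31% of their change in bond order. Turning to where the saddle point lies on the path, the blind forecast that the transition state would be early holds: the transition state is early.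

That leaves the energy of the step. Energies are given in electronic energy at ωB97M-V/def2-TZVP//B3LYP-D3(BJ)/def2-SVP in the gas phase and a barrier is counted from the separated molecules, unless something else is named. The overall change comes to a reaction energy of -45.3 kcal/mol in electronic energy between the separate, relaxed molecules of the two sides at ωB97M-V/def2-TZVP//B3LYP-D3(BJ)/def2-SVP in the gas phase. The climb to the saddle point is the remaining number, and a synthetic chemist will want to see it across the methods applied. Keeping the structures of the saddle point and of the minima on both sides as B3LYP-D3(BJ)/def2-SVP gave them, the barrier in electronic energy above the separated molecules in the gas phase is 14.2 kcal/mol at B3LYP-D3(BJ)/def2-SVP, 21.7 kcal/mol at B3LYP/6-31G(d), 17.7 kcal/mol at ωB97X-D/def2-SVP, 20.9 kcal/mol at ωB97X-D/def2-TZVP and 18.0 kcal/mol at ωB97M-V/def2-TZVP. The blind forecast of 13.0 kcal/mol for the barrier in electronic energy above the separated molecules at ωB97M-V/def2-TZVP//B3LYP-D3(BJ)/def2-SVP in the gas phase turned out 5.0 kcal/mol too low.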